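`CC(=O)[CH:9]=[N+:1]=[N-:4].CS(=O)(=O)/[N:8]=[CH:5]/C`

The bonds to be made, C9-C5 and N4-N8, and the two double bonds that end as single bonds, C9-N1 and C5-N8, can be read straight from the reaction `CC(=O)[CH:9]=[N+:1]=[N-:4].CS(=O)(=O)/[N:8]=[CH:5]/C>>CC(=O)[C@@H:9]1[N:1]=[N:4][N:8](S(C)(=O)=O)[C@H:5]1C`. The step drawn here, read from left to right, is a 1,3-dipolar cycloaddition of a diazo compound to an imine.

The diazo compound is `CC(=O)[CH:9]=[N+:1]=[N-:4]`. Its reacting chain runs through three atoms: C9 is the carbon end, N1 is the central nitrogen with a formal positive charge, and N4 is the terminal nitrogen with a formal negative charge. C9 carries one hydrogen and an acetyl group, whose carbonyl carbon is bonded directly to C9. The carbonyl group therefore stands next to a reacting atom and is itself outside the bonds that change.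

The imine is `CS(=O)(=O)/[N:8]=[CH:5]/C`. Its double bond joins C5 to N8. C5 carries one hydrogen and a methyl group. N8 carries a methanesulfonyl group, attached through sulfur, so the sulfonyl group stands directly on a reacting atom.

The new connections pair carbon with carbon and nitrogen with nitrogen. C9-C5 forms between the carbon end of the diazo compound and the carbon of the imine. N4-N8 forms between the terminal nitrogen and the imine nitrogen. C9-N1 drops to a single bond, and C5-N8 drops to a single bond. N1-N4 is drawn as a double bond on both sides of the arrow. As drawn, no bond breaks, and every atom of both reactants stays in the product.

That product is the triazoline `CC(=O)[C@@H:9]1[N:1]=[N:4][N:8](S(C)(=O)=O)[C@H:5]1C`, in which C9, N1, N4, N8 and C5 stand in one ring. N1 and N4 carry no formal charge there. C9 keeps its hydrogen and acetyl group, C5 keeps its hydrogen and methyl group, and N8 keeps its methanesulfonyl group. C9 and C5 are both drawn as stereocentres. At the saddle point the reacting atoms form a ring of five atoms, and the acetyl carbonyl group is s-trans to the reacting C9-N1 double bond.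

Energies are electronic, at B3LYP-D3(BJ)/def2-SVP in the gas phase, counted from the complex of the two partners; how far a bond has come means the share made of its change in Wiberg bond order between the path's two ends. The step has a barrier of 23.2 kcal/mol and a reaction energy of -0.2 kcal/mol. At the saddle point C9-C5 measures 1.92 Å (bond order 0.53) and N4-N8 measures 2.39 Å (bond order 0.22). 38%: so far, on the mean, the two forming bonds have come at the saddle point; over 53 steps of the class, computed alike, the median is 37%, and the middle eight tenths run from 33% to 41%: this step lies inside that span. Halved at the median of their reaction energies, -14.6 kcal/mol, these steps show a median of 34% at the saddle points of the more downhill half and of 40% in the other half: in this class the bonds have come less far at the saddle points of the more downhill steps; this step is of the less downhill half. Taken class by class, 154 classes computed alike: the classes' saddle points lie at a median of 26% in the third with the most downhill median reaction energies (-108.0 kcal/mol to -35.0 kcal/mol), 39% in the middle third, 51% in the third at the uphill end (-10.0 kcal/mol to +38.3 kcal/mol); this step's class, at -14.6 kcal/mol, belongs to the middle third; for related steps textbooks know this direction, the more downhill the earlier the saddle point, as the Hammond postulate. Of every 100 steps of this step's class 60 have the bond in C9-C5's place further along at the saddle point, 0 the one in N4-N8's place, and in 40 the two are level or no call can be made; in this step C9-C5 is the further along. In this step's class the bonds have come within 4 points of the class's median in eight of ten or more of the steps: so much to allow for on a next step of the class; less far the more downhill that next step is.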